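`CCC[C@H:1]1[CH2:7][C:3](=O)[O:2]1>>CCC[CH:1]=[CH2:7].O=[C:3]=[O:2]`

`N#Cc1cccc([C@@H:1]2[CH2:7][C:3](=O)[O:2]2)c1>>N#Cc1cccc([CH:1]=[CH2:7])c1.O=[C:3]=[O:2]`

The pair shown is made of two reactions of a single class: from left to right as drawn, a loss of carbon dioxide from a beta-lactone ([2+2] cycloreversion to an alkene) each time.

The single change between the two structures is the group on C1: a propyl group in the propyl member, a 3-cyanophenyl group in the 3-cyanophenyl member. The left-hand side of each reaction holds one molecule, a beta-lactone whose four-membered ring runs through C1, C7, C3 and O2, with a doubly bonded oxygen on C3. The right-hand side holds two molecules: carbon dioxide, which contains C3 and O2, and an alkene, which contains C1 and C7. Both reactions change the same bonds. C7-C3 breaks and C1-O2 breaks, and the ring is gone. C7-C1 rises to a double bond, that of the alkene, and O2-C3 rises to a double bond in carbon dioxide. On the left-hand side the varied group stands directly on C1, an atom whose bonds change, there a ring atom bonded to O2 and C7. On the right-hand side it stands on the same atom, there an alkene carbon, with C7 as the methylene end. The cyano group of the 3-cyanophenyl member stands further off, on the benzene ring, in the meta position to the ring carbon bonded to C1.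

Which member has the lower, that is the more negative, reaction energy is said only for differences above 1.0 kcal/mol; the four numbers rest on the structures optimised in the gas phase; only the medium changes; the reaction energies stay electronic and at B3LYP-D3(BJ)/def2-SVP; a reaction energy is, for both members, the difference between the separate, relaxed molecules of the two sides, left-hand side subtracted from right-hand side.

For the reaction energy in the gas phase the calculation returns -6.9 kcal/mol for the propyl member and -11.9 kcal/mol for the 3-cyanophenyl member: a difference of 5.0 kcal/mol, and the 3-cyanophenyl member lies lower.

The propyl member's reaction energy in a conductor-like polarizable continuum model of toluene amounts to -5.0 kcal/mol, the 3-cyanophenyl member's to -10.5 kcal/mol: the 3-cyanophenyl member is lower in reaction energy by 5.5 kcal/mol.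

On paper, the 3-cyanophenyl member's reaction forwards and the propyl member's backwards add up to an exchange, whose energy is the 3-cyanophenyl member's reaction energy less the propyl member's.

Between the gas phase and the conductor-like model of toluene the shifts in reaction energy are +1.9 kcal/mol for the propyl member, +1.4 kcal/mol for the 3-cyanophenyl member; with its sign, the difference is -5.0 kcal/mol before and -5.5 kcal/mol after the change, 0.5 kcal/mol apart.

From 106 reactions of this class 196 pairs were formed and counted: signs aside, the median is 1.4 kcal/mol for a reaction energy's shift and 0.3 kcal/mol for a difference's change, and 0.5 kcal/mol bounds the change in eight pairs out of ten; 140 pairs can be ranked in the gas phase, and in the conductor-like model of toluene the ranking is unchanged in 133, reversed in none and lost, as too close, in 7; this pair was itself counted.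

Given a further pair from this class, the difference in the gas phase serves as the estimate in the conductor-like model of toluene, to within 0.5 kcal/mol eight times out of ten; of the 140 ranked pairs the ranking survives in 133; single reaction energies are shifted at least twice as much, 1.4 kcal/mol against 0.3 kcal/mol in the median; the 0.5 kcal/mol reflects how the differences scatter, not how accurate the continuum model is.

For this pair the rule is off by 0.5 kcal/mol, a miss within the 0.5 kcal/mol that covers eight pairs in ten; and the 3-cyanophenyl member keeps the lower reaction energy from the gas phase to the conductor-like model of toluene.

How often such an estimate holds was counted on some computed cases of the class; for further cases it may hold less often.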